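Let us stand at the board with `[OH+]=C([CH:1]=[CH2:6])/[C:2](F)=[CH:3]/Cl>>OC1=[C:2](F)[C@@H:3](Cl)[CH2:6][CH+:1]1`. C3 carries a chlorine and one hydrogen, and its neighbour C2 carries a fluorine. C6 is a bare methylene end, and its neighbour C1 carries one hydrogen. Between C1 and C2 stands the carbon that bears the protonated oxygen, and the formal positive charge sits on that oxygen. On the right-hand side the oxygen is a hydroxy group and the formal positive charge stands on C1. The product holds a five-membered ring.

What has to happen? C6-C3 is the new bond, and as drawn no bond breaks. C6-C1 drops to a single bond, and C2-C3 and the carbon-oxygen bond drop to single bonds too, while the bond between C2 and the oxygen-bearing carbon rises to a double bond. As drawn, from left to right, this step is a Nazarov cyclisation.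

That leaves us with open questions. How long is the new bond at the saddle point? How do the two old double bonds stand there? Does charge gather at either end of the new bond? And how high is the climb?

Let us take the geometry. The saddle point has C6-C3 measuring 2.13 Å at the transition state, against C6-C3 measuring 1.54 Å at the product end of the path.

Now our terms for the bonding: the bond orders are of Wiberg's kind, in the IAO basis and the charges are IAO charges, at B3LYP-D3(BJ)/def2-SVP. The optimised structure carries C6-C3 with a bond order of 0.42 at the transition state, beside C6-C1 with a bond order of 1.41 and C2-C3 with a bond order of 1.30. C6-C3 has made 40% of its change in bond order. Where on the path are we, then? The transition state is central, and along the path the bonds change in one stage.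

Next, the two carbons that meet. For the methylene end the calculation has -0.16 e on C6 at the reactant end of the path and -0.17 e on C6 at the transition state. For its partner we read -0.11 e on C3 at the reactant end of the path and -0.13 e on C3 at the transition state.

We turn to the energies. The level is ωB97M-V/def2-TZVP//B3LYP-D3(BJ)/def2-SVP in the gas phase and the energies are given in electronic energy, unless something else is named; a barrier is counted from the reactant at its lowest located minimum. The climb to the saddle point comes out as a 21.5 kcal/mol barrier in electronic energy above the reactant at its lowest located minimum at ωB97M-V/def2-TZVP//B3LYP-D3(BJ)/def2-SVP in the gas phase. And where does the step end? The calculation closes it with a reaction energy of -2.7 kcal/mol in electronic energy between the separate, relaxed molecules of the two sides at ωB97M-V/def2-TZVP//B3LYP-D3(BJ)/def2-SVP in the gas phase.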